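The question is which bonds change in this step, what is new in its product, and how high its barrier stands. On the reacting atoms of `N[c:6]1[cH:9]o[cH:5][cH:7]1>>N[C:6]1=[CH:7][C@@H:5]2O[C@@H:9]21`, an amino group sits on C6, and one hydrogen sits on each of C5, C7 and C9. The steps classed with this one are steps that start from one molecule, taken from a public data set and computed anew; they share one pattern of bonds with it: a carbon-carbon bond forms, an aromatic carbon-carbon bond becomes a double bond, two aromatic carbon-carbon bonds become single bonds and two aromatic carbon-oxygen bonds become single bonds. The class takes in which changing bonds share an atom and leaves out all else in a structure; in size the members go up to 10 non-hydrogen atoms. The reactant is an aminofuran, a five-membered ring of one oxygen and four carbons. C9 and C5 are the two carbons bonded to the ring oxygen; C6 joins C9 to C7, and C7 joins C6 to C5. The one new bond is C9-C5, which forms between the two carbons that flank the oxygen. C6-C9 drops to a single bond, and C5-C7 drops to a single bond as well. C6-C7 rises to a double bond, the one double bond of the product. The product is an isomer of the reactant with two new rings that share C9-C5: a three-membered ring of C9, C5 and the oxygen, and a four-membered ring of C9, C5, C7 and C6. C6 now bears the amino group and C7 one hydrogen on the double bond, while C5 and C9 each bear one hydrogen and the bridging oxygen. One level throughout, B3LYP-D3(BJ)/def2-SVP, gas phase, geometries and harmonic frequencies included; in this class one molecule passes through the saddle point; each barrier is taken from the minimum at the reactant end of the path. To the electronic barrier is added the change in zero-point energy, the energy that a molecule's vibrations keep even at absolute zero. A correction of -3.1 kcal/mol leads from this step's barrier of 95.7 kcal/mol in electronic energy to 92.6 kcal/mol with zero-point energy. Over 57 counted steps of the class: a median correction of -2.8 kcal/mol, -3.2 kcal/mol to -2.1 kcal/mol for four in five; this step's correction lies inside that range. With 2.8 kcal/mol taken off, the electronic barrier met the barrier with zero-point energy within 0.7 kcal/mol in at least four of five counted steps; the same serves for a further step of the class. For this step the median correction gives 92.9 kcal/mol, the computed barrier 92.6 kcal/mol: a gap of 0.3 kcal/mol, inside the margin.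

How often such an estimate holds was counted on some computed cases of the class; for further cases it may hold less often.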